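Student: What has to happen for `C[C:4](C#N)=[N+:1]=[N-:8].COC[C:2](C)=[S:5]>>COC[C@@:2]1(C)[N:8]=[N:1][C@@:4](C)(C#N)[S:5]1` to go from left to right?

Tutor: Two bonds have to form, C4-S5 and N8-C2. In the same step C4-N1 drops to a single bond, and S5-C2 drops to a single bond. Read the right-hand side and you can trace the new ring: C2 is joined to N8, N8 to N1, N1 to C4, C4 to S5, and S5 back to C2, so a ring of five atoms closes. The step drawn here, read from left to right, is a 1,3-dipolar cycloaddition of a diazo compound to a thiocarbonyl group. Partner A is `C[C:4](C#N)=[N+:1]=[N-:8]`, which bears N1, C4 and N8, and partner B is `COC[C:2](C)=[S:5]`, which bears C2 and S5.

Now look at what sits on the reacting carbons. C4 carries a methyl group and a cyano group, and C2 carries a methyl group and a methoxymethyl group. Each of these two carbons ends up in the ring with four different neighbours.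

That leaves several open questions. Do the new bonds take shape in one stage or through an intermediate? Where between the two ends does the saddle point lie? How far has each bond come there? Which partner gives electrons, and what does it cost to bend each partner into shape? How high is the climb, and where does the step end?

Take the path itself. The path has a single stage. At its top sits a saddle point with a single imaginary frequency of 342i cm-1.

Next the geometry. The optimised structure has lengths of 2.50 Å for C4-S5 and 2.18 Å for N8-C2 at the transition state. A look at the other end of the path gives a C4-S5 distance of 1.84 Å at the product end of the path and an N8-C2 distance of 1.47 Å.

Distances are one measure of position, and bond orders are another. Bond orders are Wiberg bond orders in the IAO basis and charges are IAO charges. How far has each forming bond come? The calculation has a C4-S5 bond order of 0.29 at the transition state and an N8-C2 bond order of 0.32. C4-S5 has made 31% of its change in bond order, and N8-C2 has made 33% of its change in bond order. At the transition state, N8-C2 and C4-S5 are about equally far along. The saddle point is early. Among the bonds that the partners bring along, the same structure has a C4-N1 bond order of 1.25 at the transition state, an S5-C2 bond order of 1.50 and an N1-N8 bond order of 2.26.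

Now the energies, and here a convention is needed: unless the sentence names something else, read every energy as electronic energy with zero-point energy at B3LYP-D3(BJ)/def2-SVP in the gas phase and every barrier as measured from the complex of the two partners. Start with the question of which partner gives electrons. The orbitals speak to it: the gap from the HOMO of partner A to the LUMO of partner B at B3LYP-D3(BJ)/def2-SVP, 4.6 eV, is larger than the gap from the HOMO of partner B to the LUMO of partner A at B3LYP-D3(BJ)/def2-SVP, 3.6 eV. Then comes the cost of bending: the electronic distortion energy of partner B at B3LYP-D3(BJ)/def2-SVP in the gas phase, 7.0 kcal/mol, is smaller than that of partner A, 15.8 kcal/mol. The partners in their bent shapes then meet with an electronic interaction energy of -18.2 kcal/mol between the two distorted partners at the transition state at B3LYP-D3(BJ)/def2-SVP in the gas phase.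

How high is the climb? One set of structures, the saddle point and the minima on both sides as optimised at B3LYP-D3(BJ)/def2-SVP, gives a barrier in electronic energy with zero-point energy above the complex of the two partners in the gas phase of 12.8 kcal/mol at B3LYP-D3(BJ)/def2-SVP, 14.7 kcal/mol at M06-2X/6-311+G(d,p), 16.3 kcal/mol at ωB97X-D/def2-SVP and 18.0 kcal/mol at ωB97X-D/def2-TZVP. And where does the step end? It ends with a -17.1 kcal/mol reaction energy between the minima at the two ends of the path, in electronic energy with zero-point energy at B3LYP-D3(BJ)/def2-SVP in the gas phase. On the same geometries the more reliable ωB97M-V/def2-TZVP gives this step a reaction energy of -25.1 kcal/mol with zero-point energy.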